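On the left of `CC[S@H+:1][Si-:9](c1ccncc1)c1ccncc1>>CC[S:1][SiH:9](c1ccncc1)c1ccncc1`, the sulfur S1 bears an ethyl group and the hydrogen H1 and carries a formal positive charge, while its neighbour, the silicon Si9, bears two pyridine rings, each attached through the ring carbon opposite the nitrogen, and carries a formal negative charge. On the right, both formal charges are gone: S1 has the ethyl group and Si9 as its two neighbours, and Si9 has four, namely S1, the former H1 and the two rings. The link between sulfur and silicon is drawn as a single bond on both sides. Two drawn changes remain: Si9-H1 forms and S1-H1 breaks, with H1 passing between two atoms that are already bonded to one another.

The step drawn here, read from left to right, is a shift of a hydrogen from sulfur to silicon in the Lewis adduct of a silylene with a single thiol molecule, the second half of the insertion into the S-H bond, computed in the gas phase.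

The saddle point of this step and the minima on both sides were optimised at B3LYP-D3(BJ)/def2-SVP; the three other levels here are single points on those structures. How high does the saddle point stand above the adduct, and how far does that number differ from one level to the next? What follows is electronic energy at B3LYP-D3(BJ)/def2-SVP in the gas phase, with each barrier counted from the reactant at its lowest located minimum, wherever nothing else is named.

Of the three other levels, the first keeps the functional of the geometry's own level and takes another basis set. With B3LYP-D3(BJ)/def2-SVP as the reference, B3LYP-D3(BJ)/6-31G(d)//B3LYP-D3(BJ)/def2-SVP gives a barrier, counted from the reactant at its lowest located minimum, that is 1.3 kcal/mol higher, in electronic energy in the gas phase. The second keeps that new basis set and takes another functional. With B3LYP-D3(BJ)/def2-SVP as the reference, M06-2X/6-31G(d)//B3LYP-D3(BJ)/def2-SVP gives a barrier, counted from the reactant at its lowest located minimum, that is 2.8 kcal/mol higher, in electronic energy in the gas phase. The third has both another functional and another basis set. With B3LYP-D3(BJ)/def2-SVP as the reference, ωB97M-V/def2-TZVP//B3LYP-D3(BJ)/def2-SVP gives a barrier, counted from the reactant at its lowest located minimum, that is 2.0 kcal/mol higher, in electronic energy in the gas phase.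

What, then, is the height of the barrier itself at each of the four levels? The barrier in electronic energy above the reactant at its lowest located minimum in the gas phase, always with the saddle point and the minima on both sides as optimised at B3LYP-D3(BJ)/def2-SVP, comes to 15.1 kcal/mol at B3LYP-D3(BJ)/def2-SVP, 16.4 kcal/mol at B3LYP-D3(BJ)/6-31G(d), 17.9 kcal/mol at M06-2X/6-31G(d) and 17.1 kcal/mol at ωB97M-V/def2-TZVP.

One further question concerns the two ends of the step: what energy separates the adduct, with its two formal charges, from the product, which has none? Here the calculation finds a reaction energy of -45.1 kcal/mol in electronic energy between the reactant and the product, each at its lowest located minimum at B3LYP-D3(BJ)/def2-SVP in the gas phase. With the basis set exchanged, as before, the value is a reaction energy of -47.4 kcal/mol in electronic energy between the reactant and the product, each at its lowest located minimum at B3LYP-D3(BJ)/6-31G(d)//B3LYP-D3(BJ)/def2-SVP in the gas phase. The next level in the order brings a reaction energy of -47.9 kcal/mol in electronic energy between the reactant and the product, each at its lowest located minimum at M06-2X/6-31G(d)//B3LYP-D3(BJ)/def2-SVP in the gas phase. The last of the four levels gives a reaction energy of -47.8 kcal/mol in electronic energy between the reactant and the product, each at its lowest located minimum at ωB97M-V/def2-TZVP//B3LYP-D3(BJ)/def2-SVP in the gas phase.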